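The forecaster reasoned straight from the two structures that a weak oxygen-nitrogen bond would add across a carbon-carbon double bond in one four-center event. Partner A is `[CH2:4]=[CH:2]C`, which bears C2 and C4, and partner B is `N[O:3][N:8]=O`, which bears O3 and N8. C2 carries the methyl group, C4 is the terminal methylene end, and O3 keeps its amino group throughout. Two bonds form, C2-N8 and C4-O3, and O3-N8 breaks. C2-C4 drops to a single bond.

The forecaster expected a clearly exothermic step, since a weak bond would be traded for two new single bonds at the cost of one pi bond. It reasoned that the cyclic four-center arrangement would still carry a penalty. The forecaster also argued that nitrogen arriving at the more substituted carbon would be an awkward orientation for the methyl group. It thought of N8 as the electrophilic end of the reagent. The forecaster reasoned that those two costs would set the height of the barrier, and it guessed a figure from them. The forecaster pictured C2-N8 as the bond driven by that electrophilic nitrogen, and it expected C4-O3 to be the longer of the two new contacts. Given the exothermic step and the cyclic arrangement, the forecaster expected a central transition state, with both new bonds partly formed and the old bond stretched.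

The first thing I want to know about any reaction is how high the climb is. Throughout, barriers are counted from the separated molecules; unless something else is named they are given in electronic energy, in the gas phase, at ωB97M-V/def2-TZVP//B3LYP-D3(BJ)/def2-SVP. A first figure is a barrier in electronic energy above the separated molecules at B3LYP-D3(BJ)/def2-SVP in the gas phase that comes to 34.2 kcal/mol. Then comes a barrier in electronic energy above the separated molecules at ωB97M-V/def2-TZVP//B3LYP-D3(BJ)/def2-SVP in the gas phase that comes to 46.6 kcal/mol. The blind forecast of 28.0 kcal/mol for the barrier in electronic energy above the separated molecules at ωB97M-V/def2-TZVP//B3LYP-D3(BJ)/def2-SVP in the gas phase came out 18.6 kcal/mol too low. For the cost of pushing each molecule into shape, the electronic distortion energy of partner A at B3LYP-D3(BJ)/def2-SVP in the gas phase, 5.8 kcal/mol, is smaller than that of partner B, 25.0 kcal/mol. Next comes an electronic interaction energy of 3.5 kcal/mol between the two distorted partners at the transition state at B3LYP-D3(BJ)/def2-SVP in the gas phase.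

After the energy, I look at where the atoms sit. The optimised structure has C2-N8 at 2.07 Å at the transition state, and the forecast of 2.05 Å for C2-N8 came out 0.02 Å too short, which counts as a hit. The other new bond stands with C4-O3 at 2.07 Å. The forecast of 2.25 Å for C4-O3 came out 0.18 Å too long. Set beside these are the finished bonds, C2-N8 at 1.50 Å at the product end of the path and C4-O3 at 1.41 Å. The bond that breaks shows O3-N8 at 1.43 Å at the reactant end of the path and O3-N8 at 2.01 Å at the transition state.

Bonding and charge come next, and the bond orders are of Wiberg's kind, in the IAO basis and the charges are IAO charges, at B3LYP-D3(BJ)/def2-SVP. The three bonds that form and break show a bond order of 0.39 for C2-N8 at the transition state, a bond order of 0.32 for C4-O3 and a bond order of 0.43 for O3-N8. The old double bond stands with a bond order of 1.41 for C2-C4. Two atoms of the reacting ring are worth a look for charge, and the calculation has -0.31 e on C4 at the reactant end of the path and -0.11 e on C4 at the transition state. Beside them stand -0.22 e on O3 at the reactant end of the path and -0.39 e on O3 at the transition state.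

Last comes the question of position along the path. C2-N8 has covered 40% of the way to its product bond order, and C4-O3 has covered 33% of the way to its product bond order. O3-N8 has covered 58% of the way to its product bond order. The three forming and breaking bonds have made 43% of their change in bond order on average, and the structure has a synchronicity of 0.84 at the transition state. The blind forecast that the transition state would be central holds: the transition state is central.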